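`C=[C:8](/[N:2]=[CH:1]/C)[C:6](C)(O)[OH:5]`

I start with the ring in which the bonds change. At the saddle point the reacting atoms close a ring of six: H5, O5, C6, C8, N2, C1. I trace it in the reactant `C=[C:8](/[N:2]=[CH:1]/C)[C:6](C)(O)[OH:5]`. O5 carries H5. O5 sits on C6, the carbon with the methyl group and the other hydroxyl group. C6 is joined to C8, the substituted carbon of the terminal alkene. C8 bears N2, and N2 is doubly bonded to C1.

Now I move the bonds one at a time. O5-H5 breaks. C1-H5 forms, so C1 becomes the methylene carbon of an ethyl group. C6-C8 breaks, and the molecule splits in two. C6-O5 rises to a double bond, which leaves `CC(=O)O`. C8-N2 rises to a double bond and C1-N2 drops to a single bond, which leaves `C=C=NCC`. I commit to that: two bonds break, one forms, three change their order.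

The saddle point and the minima on both sides were optimised at B3LYP-D3(BJ)/def2-SVP. The other levels are single points on those structures. What is open? How high is the barrier at each level? What does each level make of the reaction energy? By how much does the barrier differ from that of the geometry's own level?

I need a convention before any energy: unless something else is named, an energy here is an electronic energy at B3LYP-D3(BJ)/def2-SVP in the gas phase, and a barrier is counted from the minimum at the reactant end of the path.

Barriers come next. In the calculation, keeping the structures of the saddle point and of the minima on both sides as B3LYP-D3(BJ)/def2-SVP gave them, the barrier in electronic energy above the minimum at the reactant end of the path in the gas phase is 45.4 kcal/mol at B3LYP-D3(BJ)/def2-SVP, 53.5 kcal/mol at M06-2X/def2-TZVP and 55.0 kcal/mol at ωB97M-V/def2-TZVP.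

Then the reaction energies. The geometry's own level yields a reaction energy in electronic energy between the minima at the two ends of the path at B3LYP-D3(BJ)/def2-SVP in the gas phase that comes to -1.9 kcal/mol. The next level has a reaction energy in electronic energy between the minima at the two ends of the path at M06-2X/def2-TZVP//B3LYP-D3(BJ)/def2-SVP in the gas phase that comes to 0.9 kcal/mol. The third has a reaction energy in electronic energy between the minima at the two ends of the path at ωB97M-V/def2-TZVP//B3LYP-D3(BJ)/def2-SVP in the gas phase that comes to 0.4 kcal/mol.

Now the shifts, in the same order of levels. Going from B3LYP-D3(BJ)/def2-SVP to M06-2X/def2-TZVP//B3LYP-D3(BJ)/def2-SVP, in electronic energy in the gas phase, raises the barrier, counted from the minimum at the reactant end of the path, by 8.1 kcal/mol. Going from B3LYP-D3(BJ)/def2-SVP to ωB97M-V/def2-TZVP//B3LYP-D3(BJ)/def2-SVP, in electronic energy in the gas phase, raises the barrier, counted from the minimum at the reactant end of the path, by 9.6 kcal/mol.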